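`FC(F)(F)[C:10]([CH:2]=[C:3]=[O:7])=[O:9].C[C:6](CF)=[O:1]>>C[C@@:6]1(CF)[O:9][C:10](C(F)(F)F)=[CH:2][C:3](=[O:7])[O:1]1`

`c1ccc(O[C:10]([CH:2]=[C:3]=[O:7])=[O:9])cc1.C[C:6](CF)=[O:1]>>C[C@@:6]1(CF)[O:9][C:10](Oc2ccccc2)=[CH:2][C:3](=[O:7])[O:1]1`

Taken from left to right as drawn, the one reaction is a [4+2] cycloaddition of an alpha-oxoketene with a carbonyl compound to a 1,3-dioxin-4-one and so is the other.

The single change is on C10: the trifluoromethyl member carries a trifluoromethyl group there, and the phenoxy member carries a phenoxy group. On the left of each reaction stand two molecules. One is the alpha-oxoketene: O7 is double-bonded to C3, C3 is double-bonded to C2, and C2 is single-bonded to C10, which holds O9 as a carbonyl oxygen. The other is a ketone, the same in both members, with O1 double-bonded to C6 and a methyl and a fluoromethyl group on C6.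

On the right stands one molecule with a six-membered ring. Going round that ring, the atoms are C6, O9, C10, C2, C3 and O1. O9-C6 and C3-O1 are the two new bonds. O9-C10, C2-C3 and C6-O1 each drops to a single bond, and C10-C2 rises to a double bond.

The changed group stands on C10 on both sides, directly on an atom whose bonds change. On the left, C10 carries it beside O9 and C2; on the right, C10 is a ring carbon and the group lies outside the ring. In the phenoxy member the group's oxygen is bonded to C10 and the phenyl ring lies one atom further off. In the trifluoromethyl member the group's carbon is bonded to C10 and the three fluorines lie one atom further off.

Only the medium changes; the reaction energies stay electronic and at B3LYP-D3(BJ)/def2-SVP; for both members the reaction energy is taken between the separate, relaxed molecules of the two sides, right-hand side less left-hand side; reaction energies are ranked with their signs, the more negative being the lower, and not ranked at 1.0 kcal/mol or less apart; in the solvent model no structure is relaxed again: reactants and products stand as optimised in the gas phase.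

Taken in the gas phase, the reaction energy is -29.9 kcal/mol in the trifluoromethyl member's case and -21.1 kcal/mol in the phenoxy member's; the difference comes to 8.8 kcal/mol, and the lower value belongs to the trifluoromethyl member.

In a conductor-like polarizable continuum model of acetonitrile the trifluoromethyl member shows a reaction energy of -27.2 kcal/mol, the phenoxy member one of -19.7 kcal/mol: the trifluoromethyl member is lower in reaction energy by 7.5 kcal/mol.

Subtracting the trifluoromethyl member's reaction energy from the phenoxy member's gives the energy of a formal exchange: the phenoxy member's reaction forwards, the trifluoromethyl member's backwards.

From the gas phase to the conductor-like model of acetonitrile, +2.7 kcal/mol is the shift of the trifluoromethyl member's reaction energy and +1.4 kcal/mol that of the phenoxy member's; with its sign, the difference is +8.8 kcal/mol before and +7.5 kcal/mol after the change, 1.3 kcal/mol apart.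

In this class, where 824 pairs of 468 reactions are counted, a reaction energy shifts by 1.7 kcal/mol in the median, a difference by 0.5 kcal/mol (sizes only); eight in ten differences change by 1.1 kcal/mol at most; of 551 pairs with a lower member in the gas phase, that member is still the lower in the conductor-like model of acetonitrile in 502, the other one in 1, and the call is too close in 48; this pair is part of that count.

If a further pair from the class is to be judged, take the difference in the conductor-like model of acetonitrile to be its value in the gas phase: within 1.1 kcal/mol of that value eight times out of ten; the ranking is kept in 502 of 551 ranked pairs; for a single reaction energy the median shift is 1.7 kcal/mol, two times the difference's 0.5 kcal/mol or more; agreement between the two settings is counted; the accuracy of the continuum model is a separate matter.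

In this pair the difference changes by 1.3 kcal/mol, outside the rule's 1.1 kcal/mol; the trifluoromethyl member stays the lower member, in the gas phase and in the conductor-like model of acetonitrile.

How often such an estimate holds was counted on some computed cases of the class; for further cases it may hold less often.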